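`CN1[CH2:4][CH:2]=[C:3](Cl)[CH2:7]1`

Both reacting carbons, C4 and C7, are bonded to the ring nitrogen, which carries a methyl group, in the reaction `CN1[CH2:4][CH:2]=[C:3](Cl)[CH2:7]1>>Cn1[cH:4][cH:2][c:3](Cl)[cH:7]1.[H][H]`. As drawn, from left to right, this step is a loss of dihydrogen from a five-membered ring (a 1,4-elimination across the ring). The reactant `CN1[CH2:4][CH:2]=[C:3](Cl)[CH2:7]1` is a ring of one nitrogen and four carbons. C4 and C7 are methylene carbons, each holding two hydrogens, and the ones that leave are called H4 on C4 and H7 on C7. Between these two methylene carbons lies the ring's one double bond, C2-C3. C2 carries a hydrogen and C3 carries a chlorine atom. The two ends of the ring therefore differ: C4 is attached to the hydrogen-bearing alkene carbon, whereas C7 is attached to the chlorine-bearing one. The nitrogen stands opposite the double bond, and its two ring bonds and its bond to the methyl group appear unchanged on both sides of the arrow, as does the carbon-chlorine bond. At the reacting carbons, H4-C4 breaks and C7-H7 breaks. The two hydrogens H4 and H7 are joined by a new bond, H4-H7, and leave as the second product, `[H][H]`. Within the ring, C4-C2 rises to a double bond, C3-C7 rises to a double bond, and C2-C3 drops to a single bond. The new ring, `Cn1[cH:4][cH:2][c:3](Cl)[cH:7]1`, holds two carbon-carbon double bonds, and C4 and C7 now bear one hydrogen each. On geometries from B3LYP-D3(BJ)/def2-SVP throughout: electronic energies in the gas phase, with barriers from the reactant at its lowest located minimum. This step's barrier is 46.9 kcal/mol at B3LYP-D3(BJ)/def2-SVP and 47.8 kcal/mol at B3LYP-D3(BJ)/def2-TZVP: it moves by +0.9 kcal/mol. Among the 149 steps of its class computed alike the median move is +0.9 kcal/mol; between +0.3 kcal/mol and +1.7 kcal/mol lie eight of ten: this step lies inside that span. What to allow for on a next step of this class computed alike: 0.8 kcal/mol around the barrier at B3LYP-D3(BJ)/def2-SVP with the class's median added, as in eight of ten or more of these steps. Held against this step: the sum, 47.8 kcal/mol, lies 0.0 kcal/mol from the barrier at B3LYP-D3(BJ)/def2-TZVP, 47.8 kcal/mol: inside the allowance.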